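The furan ring, the unsaturated bicyclic amine on it, the carbon monoxide on ruthenium and the pincer frame appear unchanged on both sides of the step: `C[C:2](c1ccc(C2=CN3CCC2CC3)o1)=[O:3].[RuH2:4]<-1<-2(<-[C-]#[O+])<-[P](C)(CC[NH:5]2CC[P]1(C)C)C>>C[C@H:2](c1ccc(C2=CN3CCC2CC3)o1)[O-:3].[RuH+:4]<-1<-2(<-[C-]#[O+])<-[P](CC[NH:5]1CC[P]2(C)C)(C)C`. At the start Ru4 carries carbon monoxide and an amine pincer with two dimethylphosphino arms. Besides the named H4, the metal holds a further hydride that stays in place through the step, and the pincer nitrogen N5 carries H5. On the other partner, the ketone carbon C2 bears O3, a methyl group and the furan ring. The change drawn is a hydride transfer from ruthenium to a carbonyl carbon, which gives an ion pair. As the drawing has it, C2-H4 forms, and Ru4-H4 breaks. At the end, C2 is a stereocentre bearing the former H4, O3 is an alkoxide oxygen with a negative charge, and Ru4 carries a positive charge. The source of both energies and geometries is OrbMol v2, a neural network potential. The drawing leaves several matters open. Do the partners meet before the hydride moves? The two drawn molecules make up one complex at the start. What holds H4 once it has reached C2? The drawing leaves it out, but at the end H4 is still held by Ru4 as well. Where does H5 sit, and what does it touch at the end? H5 stays on N5, and at the end it holds O3 in an ion pair, and its own move was not followed. How far has H4 travelled at the transition state? C2-H4 stands at 1.59 Å at the transition state, and Ru4-H4 is 1.79 Å at the transition state. The carbonyl and the amine hydrogen complete the picture there. O3-C2 is 1.26 Å in the transition structure, and at the saddle point O3···H5 reads 1.71 Å. N5-H5 is 1.04 Å at the transition state, and at the transition state Ru4-N5 reads 2.18 Å. The angles at H4 and H5 follow. At the transition state the angle Ru4-H4-C2 comes to 148°, and the angle N5-H5-O3 measures 162° at the saddle point. OrbMol v2 aims to copy ωB97M-V/def2-TZVPD; a small network taught at this level on like steps corrected its electronic energies. No bond lengths are given for the start and the end, as too few were checked. Barriers count from the starting form, as gas-phase electronic energy. The hydride transfer has a barrier of 9.4 kcal/mol. Only one starting arrangement and conformer of the partners was followed. The second minimum sits 5.8 kcal/mol above the first, leaving a return barrier of 3.6 kcal/mol. Zero-point energy is not part of the electronic energies, and a hydrogen moves in this step.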